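In `O=[C:6]=[C:8](Cl)Cl.CCC[C:7]#[C:3]C>>CCC[C:7]1=[C:3](C)[C:8](Cl)(Cl)[C:6]1=O`, two chlorine atoms sit on C8, which is doubly bonded to C6, and C6 in turn carries a doubly bonded oxygen. C3 and C7 are joined by a triple bond; C3 bears a methyl group and C7 a propyl group. Partner A is `O=[C:6]=[C:8](Cl)Cl`, which bears C6 and C8, and partner B is `C[C:3]#[C:7]CCC`, which bears C3 and C7. As drawn, from left to right, this step is a [2+2] cycloaddition of a ketene with an alkyne to a cyclobutenone. Two bonds form: C8-C3 joins the chlorine-bearing carbon to the methyl-bearing carbon, and C6-C7 joins the carbonyl carbon to the propyl-bearing carbon. C8-C6, drawn double on the left, is drawn single on the right; C7-C3, drawn triple on the left, is drawn double on the right. The product is a four-membered ring that keeps the carbonyl group and holds both chlorine atoms on one carbon.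

The drawing leaves several questions open. Do C8-C3 and C6-C7 develop in step, or does one come ahead of the other? Which partner hands electrons to the other? What does it cost to bend each partner into shape, and how high is the barrier?

The saddle point comes first. There the calculation finds 2.81 Å for C8-C3 and 1.73 Å for C6-C7 at the transition state. The finished ring has a C8-C3 distance of 1.51 Å at the product end of the path and a C6-C7 distance of 1.49 Å. Charges are IAO charges and bond orders are Wiberg bond orders in the IAO basis, at B3LYP-D3(BJ)/def2-SVP. Bond orders offer a second view of the same two contacts. The optimised structure has a C8-C3 bond order of 0.11 at the transition state and a C6-C7 bond order of 0.55. The two multiple bonds of the partners stand at a C8-C6 bond order of 1.43 and a C7-C3 bond order of 2.22. C8-C3 stands at 11% of its change in bond order, while C6-C7 stands at 54% of its change in bond order. At the transition state, C6-C7 is further along than C8-C3, with a synchronicity of 0.34 at the transition state.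

Where between the two ends of the path does this point lie? The transition state is early, and the two forming bonds have made 32% of their change in bond order on average at the transition state.

The direction of electron flow is the next matter. Partner B has given up 0.34 e of charge at the transition state, and partner A has taken up 0.34 e of charge at the transition state.

Now the energies. Unless something else is named, barriers are counted from the complex of the two partners and given in enthalpy, in the gas phase, at ωB97M-V/def2-TZVP//B3LYP-D3(BJ)/def2-SVP. For this climb, the calculation gives a 14.9 kcal/mol barrier in enthalpy above the complex of the two partners at ωB97M-V/def2-TZVP//B3LYP-D3(BJ)/def2-SVP in the gas phase.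

And the cost of bending each partner into shape? The 27.5 kcal/mol of electronic energy to distort partner A, the 7.2 kcal/mol of electronic energy to distort partner B and the electronic interaction energy of -29.0 kcal/mol between them add up to the barrier of 5.7 kcal/mol in electronic energy above the separated molecules at B3LYP-D3(BJ)/def2-SVP in the gas phase.

Where does the step end? The path closes with a -52.4 kcal/mol reaction energy in enthalpy between the minima at the two ends of the path at ωB97M-V/def2-TZVP//B3LYP-D3(BJ)/def2-SVP in the gas phase.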